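`C/[CH:3]=[S+:8]/[O-:4].CO[C:7]#[CH:5]`

A methyl group sits on C3 and a methoxy group sits on C7 in the reaction as drawn: `C/[CH:3]=[S+:8]/[O-:4].CO[C:7]#[CH:5]>>CO[C:7]1=[CH:5][C@H:3](C)[S:8][O:4]1`. As drawn, from left to right, this step is a 1,3-dipolar cycloaddition of a sulfine (a thiocarbonyl oxide) to an alkyne. C3 also carries one hydrogen, and C5, the other alkyne carbon, carries one hydrogen as well. In the sulfine, C3 is double-bonded to S8, S8 bears a formal positive charge, and O4, the oxygen on S8, bears a formal negative charge. That makes a chain of three atoms, C3, S8 and O4, with a carbon at one end and an oxygen at the other. The alkyne supplies two atoms, C5 and C7, joined by a triple bond. The methoxy oxygen is bonded to C7 and keeps its methyl group throughout. Two bonds form, one at each end of the chain. C3-C5 is a new bond between the methyl-bearing carbon of the sulfine and the hydrogen-bearing carbon of the alkyne. O4-C7 is a new bond between the sulfine oxygen and the methoxy-bearing carbon of the alkyne. C3-S8 drops to a single bond. C5-C7 drops to a double bond. S8-O4 is drawn as a single bond on both sides of the arrow, and the formal charges on S8 and O4 are gone in the product. The product holds a new ring of five atoms: O4, C7, C5, C3 and S8. In it, C7 bears the methoxy group and O4, C5 keeps its hydrogen, and C3 bears four different groups and is drawn as a stereocentre of one configuration. The geometries come from B3LYP-D3(BJ)/def2-SVP; the barriers, electronic energies in the gas phase, count from the separated molecules. Between M06-2X/def2-TZVP and ωB97M-V/def2-TZVP this step's barrier moves by +1.0 kcal/mol: from 16.1 kcal/mol to 17.1 kcal/mol. For that change the class's median is -0.5 kcal/mol over 511 steps computed alike; eight of ten lie between -1.1 kcal/mol and +0.2 kcal/mol; this step lies over the upper end of that span. Between M06-2X/def2-TZVP and ωB97M-V/def2-TZVP the class's median move is small, -0.5 kcal/mol: on a next step of this class computed alike it is the allowance that counts: 0.7 kcal/mol around the barrier at M06-2X/def2-TZVP with the median added, as in eight of ten or more of these steps. On this step itself 16.1 kcal/mol with the median added gives 15.6 kcal/mol, 1.5 kcal/mol from the 17.1 kcal/mol at ωB97M-V/def2-TZVP: outside that allowance.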